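The reactant `C[CH:3]([OH:1])[CH:6](O)[C:9](N)=O` carries a methyl group and the hydroxyl oxygen O1 on C3. The neighbouring carbon C6 bears a second hydroxyl group and is joined to C9, the carbonyl carbon of a primary amide. The products are the enol `C/[CH:3]=[CH:6]/O` and the acid `N[C:9](=O)[OH:1]`. Read from the drawings, O1 has to leave C3 and end up on C9. In terms of bonds, C9-O1 forms, C3-O1 breaks and C6-C9 breaks, while C6-C3 rises to a double bond. O1, C3, C6 and C9 stand in a chain in the reactant, so the new bond closes a ring of four reacting atoms at the transition state.

From the structures alone, the forecaster reasoned that a four-centre array should be poorly suited to a smooth flow of electrons, so that the barrier should be high. It reasoned that the amide nitrogen would make C9 a reluctant partner for O1, which would keep the cost up. On the sequence, the forecaster pictured O1 as a nucleophile closing in on the carbonyl carbon, much as in an intramolecular addition, and expected this bond to start the process. The forecaster thought that C6-C9 would weaken only once O1 was partly bound to C9. It therefore expected a single saddle point followed by a second phase in which both cleavages would complete, a profile in two stages. The forecaster judged that making and breaking would each be partly developed at the saddle point, and that its position would therefore be central.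

Two conventions are needed for the path itself. On energies, barriers are counted from the minimum at the reactant end of the path; unless something else is named they are given in electronic energy, in the gas phase, at B3LYP-D3(BJ)/def2-SVP. On the bonding measures, bond orders are Wiberg bond orders in the IAO basis and charges are IAO charges.

The place to look on the reactant side of the path is the contact between O1 and C9, set against the two bonds that are to be given up: at 23% of the stretch of the path in which the bonds change the electronic energy at B3LYP-D3(BJ)/def2-SVP in the gas phase is 43.8 kcal/mol above the minimum at the reactant end of the path, with C9-O1 at 1.84 Å (bond order 0.31), C6-C9 at 1.57 Å (0.88), C3-O1 at 1.63 Å (0.81).

The top of the profile comes next. In the calculation, the transition state comes at 57% of the stretch of the path in which the bonds change. The climb to it amounts to a barrier in electronic energy above the minimum at the reactant end of the path at B3LYP-D3(BJ)/def2-SVP in the gas phase that comes to 67.1 kcal/mol. A single-point refinement on the same geometry yields a barrier in electronic energy above the minimum at the reactant end of the path at ωB97M-V/def2-TZVP//B3LYP-D3(BJ)/def2-SVP in the gas phase that comes to 68.2 kcal/mol. Regarding the height, the blind forecast of 55.0 kcal/mol for the barrier in electronic energy above the minimum at the reactant end of the path at B3LYP-D3(BJ)/def2-SVP in the gas phase came out 12.1 kcal/mol too low. The blind forecast that the transition state would be central holds: judged by how far the bond changes have come, the transition state is central.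

How are the three bond changes distributed along the path? For the two bonds to oxygen, along the path C9-O1 and C3-O1 change together. The carbon-carbon cleavage is placed by the calculation as follows: along the path C3-O1 changes before C6-C9. Now the sequence that was put to the test. The blind forecast that C9-O1 would change before C6-C9 along the path holds: along the path C9-O1 changes before C6-C9.

Beyond the saddle point the bond of interest is the link between C6 and the departing amide carbon: at 74% of the stretch of the path in which the bonds change the electronic energy at B3LYP-D3(BJ)/def2-SVP in the gas phase is 58.1 kcal/mol above the minimum at the reactant end of the path, with C9-O1 at 1.45 Å (bond order 0.85), C6-C9 at 1.95 Å (0.32), C3-O1 at 2.20 Å (0.07).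

There remains the form of the profile as a whole: the blind forecast that the path would run in two stages does not hold: the path runs in one stage.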